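Notes to self on the methyl and ethyl pair. Start from the drawings. The methyl member is `[H]/N=[C:7](/C)[CH:4](C)[C-:5]=[NH2+:2]>>[H]/N=[C:7](C)\[C:5]([NH2:2])=[CH:4]/C`, the ethyl member is `[H]/N=[C:7](/CC)[CH:4](C)[C-:5]=[NH2+:2]>>[H]/N=[C:7](CC)\[C:5]([NH2:2])=[CH:4]/C`. In both reactants C7 is an imine carbon: it carries the doubly bonded nitrogen with its hydrogen, one alkyl group, and the bond to C4. C4 bears a hydrogen and a methyl group and sits between C7 and C5. C5 has the formal negative charge and is drawn doubly bonded to N2, which has the formal positive charge. In the products C7 sits on C5. That means C5-C7 forms and C7-C4 breaks, and C4, C5 and C7 make up a ring of three atoms at the transition state. The one thing changed is the alkyl group on C7, an atom that takes part in both of these bonds.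

What would one guess from the structures alone? The forecaster reasoned that an alkyl group on the migrating carbon releases some electron density, which should make the ethyl case a touch harder. It thought that the added size of ethyl would work against the bridged arrangement too. It argued that the greater polarizability of ethyl could partly cancel both effects. The forecaster concluded that the two barriers should come out effectively equal, with only a tiny gap expected between them.

Convention for the energies in these notes: the level is ωB97M-V/def2-TZVP//B3LYP-D3(BJ)/def2-SVP in the gas phase and the energies are given in electronic energy, unless something else is named; a barrier is counted from the minimum at the reactant end of the path. For the effect of the change, the calculation gives that the barrier in electronic energy above the minimum at the reactant end of the path at ωB97M-V/def2-TZVP//B3LYP-D3(BJ)/def2-SVP in the gas phase of the ethyl member lies 1.2 kcal/mol below that of the methyl member. On which member has which barrier: the blind forecast that the two barriers would come out about the same does not hold: the barrier in electronic energy above the minimum at the reactant end of the path at ωB97M-V/def2-TZVP//B3LYP-D3(BJ)/def2-SVP in the gas phase for the methyl member, 33.3 kcal/mol, is higher than that for the ethyl member, 32.1 kcal/mol. On the size of the gap: the blind forecast of 0.4 kcal/mol for the gap between the two barriers in electronic energy above the minimum at the reactant end of the path at ωB97M-V/def2-TZVP//B3LYP-D3(BJ)/def2-SVP in the gas phase came out 0.8 kcal/mol too small.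

Now the two transition states, bond by bond. For the wording, by bond order is meant the Wiberg bond order in the IAO basis, at B3LYP-D3(BJ)/def2-SVP. The alkyl group stands on C7. The new bond to C7 comes up for inspection: the calculation finds that the share of its change in bond order that C5-C7 has made at the transition state of the methyl member, 58%, and the share of its change in bond order that C7-C5 has made at the transition state of the ethyl member, 59%, are about the same. For the bond that C7 gives up, the share of its change in bond order that C7-C4 has made at the transition state of the methyl member, 45%, and that at the transition state of the ethyl member, 44%, are about the same. Averaged over the two bonds, the mean share of their change in bond order that the two forming and breaking bonds have made at the transition state of the methyl member, 51%, and that at the transition state of the ethyl member, 51%, are about the same, and the transition state is central in both members. As to how evenly the bonds change, the synchronicity at the transition state of the methyl member, 0.88, and that at the transition state of the ethyl member, 0.86, are about the same. Where the step ends: the calculation gives that the reaction energy in electronic energy between the minima at the two ends of the path at ωB97M-V/def2-TZVP//B3LYP-D3(BJ)/def2-SVP in the gas phase for the methyl member, -30.7 kcal/mol, and that for the ethyl member, -30.8 kcal/mol, are about the same.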